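`Cl[C:8](=[CH2:6])[CH:7]=[O:4].CO[C:2](OC)=[CH2:3]>>CO[C:2]1(OC)[CH2:6][C:8](Cl)=[CH:7][O:4][CH2:3]1`

`F[C:8](=[CH2:6])[CH:7]=[O:4].CO[C:2](OC)=[CH2:3]>>CO[C:2]1(OC)[CH2:6][C:8](F)=[CH:7][O:4][CH2:3]1`

Each of the two reactions drawn here, read from left to right, is a hetero-Diels-Alder reaction of a heterodiene with an alkene.

The single change between the two structures is the halogen on C8: chlorine in the chloro member, fluorine in the fluoro member. In each member the heterodiene is an unsaturated aldehyde: the carbonyl oxygen O4 is double-bonded to C7, C7 is joined by a single bond to C8, and C8 is double-bonded to the methylene carbon C6. The alkene, identical in both members, has a methylene carbon C3 double-bonded to C2, and C2 bears two methoxy groups. Two bonds form, C6-C2 and O4-C3, and no bond breaks. In the same step C6-C8, C7-O4 and C2-C3 each drops to a single bond, and C8-C7 rises to a double bond. The halogen sits on C8, an inner atom of the heterodiene that takes part in neither new bond, directly next to C6, which acquires the new bond to C2. Each product is a six-membered ring of five carbons and one oxygen. In that ring C2 carries both methoxy groups between the methylene carbons C3 and C6, and C8 keeps the halogen at its double bond to C7, which is bonded to O4.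

Each structure is optimised at B3LYP-D3(BJ)/def2-SVP, and the harmonic frequencies are computed on it at the same level; the two barriers have one kind of zero: the separated molecules; the barriers are told at B3LYP-D3(BJ)/def2-SVP, in the gas phase, all of them; no lower barrier is named where the two lie within 1.0 kcal/mol; to get the zero-point-corrected energy, the harmonic vibrations' zero-point energy is added to the electronic energy.

In electronic energy the calculation gives 27.2 kcal/mol for the chloro member and 29.1 kcal/mol for the fluoro member; the gap is 1.9 kcal/mol, and the lower barrier is the chloro member's.

In the zero-point-corrected energy one finds a barrier of 28.8 kcal/mol for the chloro member and of 30.7 kcal/mol for the fluoro member; between the two lies a gap of 1.9 kcal/mol, the chloro member being the lower.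

With the change of the kind of energy the chloro member's barrier moves by +1.6 kcal/mol and the fluoro member's by +1.6 kcal/mol: taken as the fluoro member's barrier less the chloro member's, the gap is +1.9 kcal/mol before the change and after, no move to the tenth.

Taking the counted pairs of the class together, 110 pairs of 138 reactions, a gap moves by 0.2 kcal/mol in the median where a barrier moves by 1.7 kcal/mol (sizes alone), and by 0.2 kcal/mol or less in eight pairs of ten; 65 of the pairs have a gap that is called in electronic energy: in the zero-point-corrected energy the order is kept in 64 of these, turned round in none and too close to call in 1; this pair is one of those counted.

Turning to a further pair of the class, what the gap is in electronic energy serves as the estimate in the zero-point-corrected energy, and 0.2 kcal/mol is what eight of ten keep within; a single barrier is another matter: its median move, 1.7 kcal/mol, is at least twice the gap's, 0.2 kcal/mol; these numbers leave aside how near the harmonic treatment comes to the truth.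

This pair's own move of the gap, 0.0 kcal/mol, lies within the 0.2 kcal/mol of eight in ten; the order of the two holds, with the chloro member the lower in electronic energy as in the zero-point-corrected energy.

How often such an estimate holds was counted on some computed cases of the class; for further cases it may hold less often.

On the same geometries the more reliable ωB97M-V/def2-TZVP gives electronic barriers of 35.8 kcal/mol for the chloro member and 38.0 kcal/mol for the fluoro member.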